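In `N/[N:9]=[C:5](\N)[C:8](=[O:7])[NH2:4]>>N[N:9]([C:5](N)=[C:8]=[O:7])[NH2:4]`, N4-N9 forms and C8-N4 breaks. This step is classed by the bonds that change in it: a nitrogen-nitrogen bond forms, a carbon-nitrogen bond breaks, a carbon-carbon single bond becomes a double bond and a carbon-nitrogen double bond becomes a single bond; the other members are steps that start from one molecule, taken from a public data set and computed anew, that share this pattern. For the class it counts which bonds change and which of them share an atom, nothing else in the molecule; no member has more than 9 non-hydrogen atoms.

The reactant is an open chain of seven non-hydrogen atoms built around the C8-C5 single bond. C8 is the carbon of a primary amide: it carries the carbonyl oxygen O7 and N4, which has two hydrogens. C5 carries an unlabelled amino group and stands double-bonded to N9, and N9 carries a second unlabelled amino group, so a nitrogen-nitrogen bond is already present in the reactant. N4 leaves C8 with both of its hydrogens and becomes attached to N9, at the other end of the stretch C8, C5, N9. At the saddle point N4, C8, C5 and N9 form a four-membered ring, with O7 outside it. C8-C5 rises to a double bond and C5-N9 drops to a single bond. The product is a ketene: C8 now carries C5 and O7 alone, and C5 bears its amino group and N9. New in it is a chain of three nitrogens with N9 in the middle, bonded to C5, N4 and the other amino nitrogen.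

Barriers from the minimum at the reactant end of the path, in electronic energy, in the gas phase, on geometries optimised at B3LYP-D3(BJ)/def2-SVP. +1.2 kcal/mol: by so much this step's barrier moves from B3LYP-D3(BJ)/def2-SVP, 90.6 kcal/mol, to ωB97M-V/def2-TZVP, 91.8 kcal/mol. The 67 steps of its class computed alike show +2.0 kcal/mol in the median for that change, eight of ten between -0.9 kcal/mol and +4.8 kcal/mol: this step lies inside that span. The class moves by +2.0 kcal/mol in the median, by less than its allowance; on a single step the median may help or not; the barrier at ωB97M-V/def2-TZVP of a next step computed alike is estimated by its barrier at B3LYP-D3(BJ)/def2-SVP with the class's median added, give or take 2.9 kcal/mol: eight of ten or more of the counted steps lay inside. Taken as it is, this step's barrier at B3LYP-D3(BJ)/def2-SVP misses the one at ωB97M-V/def2-TZVP by 1.2 kcal/mol; once the median is added the distance is 0.8 kcal/mol (the sum: 92.6 kcal/mol): within the allowance. The 67 steps counted include this step.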